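`C/[N:6]=[N+:4](\C)[N-:7]C1CCC1.Cl[C:2]#[CH:8]>>C[N:6]1[N:4](C)[N:7](C2CCC2)[CH:8]=[C:2]1Cl`

`C/[N:6]=[N+:4](\C)[N-:7]C(=O)C(F)(F)F.Cl[C:2]#[CH:8]>>C[N:6]1[N:4](C)[N:7](C(=O)C(F)(F)F)[CH:8]=[C:2]1Cl`

As drawn, from left to right, either reaction is a 1,3-dipolar cycloaddition of an azimine to an alkyne.

One thing differs between the two drawings: the group on N7. The cyclobutyl member has a four-membered carbon ring there, joined to N7 through one ring carbon. The trifluoroacetyl member has a carbonyl carbon joined to N7, and that carbonyl carbon carries a carbon with three fluorines. Apart from that group, the azimine is the same in both: a chain of three nitrogens, N6, N4 and N7, with a methyl on N6 and a methyl on N4. N4, the middle nitrogen, carries the formal plus charge, N7 carries the formal minus charge, and N6-N4 is drawn as a double bond. The alkyne is also the same in both, with chlorine on C2 and hydrogen on C8. In both reactions two bonds form, N6-C2 and N7-C8, and no bond breaks as drawn. N6-N4 drops to a single bond, and C2-C8, the triple bond, becomes a double bond. The changed group sits directly on a reacting atom: N7 takes on the new bond to C8. Each product is a neutral ring of five atoms, N6, N4, N7, C8 and C2, with chlorine on C2, the two methyls on N6 and N4, and the cyclobutyl or trifluoroacetyl group on N7.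

The zero of both barriers is the separated molecules; all barriers here come from one level, B3LYP-D3(BJ)/def2-SVP, in the gas phase; two barriers that lie 1.0 kcal/mol or less apart count as too close to call; both kinds of energy rest on the geometries computed at B3LYP-D3(BJ)/def2-SVP, and the harmonic frequencies are computed there too; a free energy here means 298.15 K and an ideal gas at 1 atm for every molecule; at the saddle point the two molecules move as one: of two molecules' translation and rotation only one molecule's is left, and the free energy counts that loss where the electronic energy does not.

In electronic energy one finds a barrier of 11.3 kcal/mol for the cyclobutyl member and of 6.3 kcal/mol for the trifluoroacetyl member; the trifluoroacetyl member's is the lower by 5.0 kcal/mol.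

In free energy the barrier is 23.5 kcal/mol for the cyclobutyl member and 19.0 kcal/mol for the trifluoroacetyl member: the two lie 4.5 kcal/mol apart, and the trifluoroacetyl member has the lower barrier.

Going from electronic energy to free energy, the barrier of the cyclobutyl member moves by +12.2 kcal/mol, that of the trifluoroacetyl member by +12.7 kcal/mol; taken as the trifluoroacetyl member's barrier less the cyclobutyl member's, the gap is -5.0 kcal/mol in electronic energy and -4.5 kcal/mol in free energy, a move of 0.5 kcal/mol.

Taking the counted pairs of the class together, 532 pairs of 359 reactions, a barrier's move has a median size of 13.1 kcal/mol, a gap's move one of 0.5 kcal/mol, and eight of ten gaps move by no more than 1.0 kcal/mol; 355 of the pairs have a gap that is called in electronic energy: in free energy the order is kept in 315 of these, turned round in 1 and too close to call in 39; this pair is among those counted.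

With a further pair of the class in view, the estimate of the gap in free energy is the gap in electronic energy, to within 1.0 kcal/mol in eight cases of ten; the barriers themselves move at least twice as far: 13.1 kcal/mol in the median against 0.5 kcal/mol; these numbers are on the change of the kind of energy alone, not on how true the harmonic treatment is.

This pair's own move of the gap, 0.5 kcal/mol, lies within the 1.0 kcal/mol of eight in ten; the pair's order holds: the trifluoroacetyl member has the lower barrier in electronic energy and in free energy.

How often such an estimate holds was counted on some computed cases of the class; for further cases it may hold less often.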